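What could the forecaster see, and what was hidden from it? It saw the drawing and the bonds that change: `[CH2:8]=[NH+:6][CH2-:3].C/[CH:4]=[CH:9]\CC#N>>C[C@@H:4]1[CH2:8][NH:6][CH2:3][C@@H:9]1CC#N`. It saw no number of the calculation: no energy, no distance, no bond order. The step drawn here, read from left to right, is a 1,3-dipolar cycloaddition of an azomethine ylide to an alkene. Partner A is `[CH2:8]=[NH+:6][CH2-:3]`, which bears C3, N6 and C8, and partner B is `C/[CH:4]=[CH:9]\CC#N`, which bears C4 and C9.

What does the drawing itself fix? C8-C4 and C3-C9 form, C8-N6 drops to a single bond, C4-C9 drops to a single bond, and a five-membered ring closes. In partner A, N6 carries the positive formal charge, C3 carries the negative one, and C8 is joined to N6 by a double bond. Partner B carries a methyl group on C4 and a cyanomethyl group on C9. Three things remain open: the lengths of the forming bonds at the transition state, the place of that state on the path, and the height of the barrier.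

The forecaster reasoned that any difference between the two new bonds had to come from partner B. It reasoned that the cyano group one carbon away from C9 would pull electron density and leave C9 slightly more electrophilic than C4, a ranking that is probably mistaken, since such a pull tends to make the far carbon, C4, the more electrophilic one. The forecaster expected the methyl group to enrich C4, probably also a mistake, since a methyl group tends to push π density towards the far carbon, here C9. Partner A was thought to be strongly nucleophilic at its ends. The forecaster concluded that C3-C9 should run a little ahead of C8-C4 and should be the shorter of the two. The forecaster argued that partner A would be very reactive and the reaction very exothermic. Those two points should make the transition state early, with long forming bonds. For the barrier above the complex, the forecaster expected a value somewhat above that of ethylene itself because the two substituents would add a cost and partner B would lack activation.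

What has to be established before any of this can be tested? The saddle point itself comes first. It is the exo transition state, and its reacting atoms form a ring of five atoms. The optimised structure has a single imaginary frequency of 280i cm-1. The path runs in one stage.

How long are the forming bonds at that point? The geometry puts C8-C4 at 2.40 Å at the transition state. The forecast of 2.32 Å for C8-C4 turned out 0.08 Å too short, which counts as a hit. The second forming bond comes in with C3-C9 at 2.60 Å. The forecast of 2.22 Å for C3-C9 turned out 0.38 Å too short. The guess that C3-C9 would be the shorter of the two bonds did not hold.

Where do these distances end up? The path closes with C8-C4 at 1.54 Å at the product end of the path and C3-C9 at 1.57 Å.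

A distance is one measure, and bonding is another. For the bonding, the charges are IAO charges and the bond orders are of Wiberg's kind, in the IAO basis, at B3LYP-D3(BJ)/def2-SVP. The saddle point carries a C8-C4 bond order of 0.27 at the transition state and a C3-C9 bond order of 0.23. The bonds present from the start stand with a C8-N6 bond order of 1.34, a C4-C9 bond order of 1.64 and an N6-C3 bond order of 1.36. What do the two forming bonds amount to on a common scale? C8-C4 stands at 24% of its change in bond order, and C3-C9 stands at 21% of its change in bond order. The two forming bonds have made 22% of their change in bond order on average, with a synchronicity of 0.93 at the transition state. At the transition state, C8-C4 and C3-C9 are about equally far along. On the position of the saddle point along the path, the blind forecast that the transition state would be early holds: this is an early transition state.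

Does charge pass between the partners by this point? Partner A has given up 0.14 e of charge at the transition state, and partner B has taken up 0.14 e of charge at the transition state. Which pairing of frontier orbitals has the narrower gap? The gap from the HOMO of partner A to the LUMO of partner B at B3LYP-D3(BJ)/def2-SVP, 4.1 eV, is smaller than the gap from the HOMO of partner B to the LUMO of partner A at B3LYP-D3(BJ)/def2-SVP, 7.5 eV.

Only the energies remain, and a convention has to be fixed for them. Unless something else is named, barriers are counted from the complex of the two partners and given in electronic energy, in the gas phase, at ωB97M-V/def2-TZVP//B3LYP-D3(BJ)/def2-SVP. What separates the two ends of the path? The calculation gives a reaction energy of -68.6 kcal/mol between the minima at the two ends of the path, in electronic energy at ωB97M-V/def2-TZVP//B3LYP-D3(BJ)/def2-SVP in the gas phase.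

And how high is the barrier, and does the answer hang on one functional? On the geometries optimised at B3LYP-D3(BJ)/def2-SVP, the saddle point's and those of the minima on both sides, the barrier in electronic energy above the complex of the two partners in the gas phase comes to 2.6 kcal/mol at B3LYP-D3(BJ)/def2-SVP, 3.3 kcal/mol at M06-2X/6-311+G(d,p), 2.2 kcal/mol at PBE0-D3(BJ)/def2-TZVP, 4.5 kcal/mol at ωB97X-D/6-311+G(d,p) and 3.9 kcal/mol at ωB97M-V/def2-TZVP. The blind forecast of 10.0 kcal/mol for the barrier in electronic energy above the complex of the two partners at ωB97M-V/def2-TZVP//B3LYP-D3(BJ)/def2-SVP in the gas phase turned out 6.1 kcal/mol too high.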